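The first partner, `[H]/[N:2]=[C:4]1\C[C:3](C)=[C:9]1N`, is a ring of four carbon atoms. C4 carries an imine nitrogen, N2, outside the ring, and N2 holds one hydrogen. C4 is bonded to C9, which bears an amino group, and C9 is drawn with a double bond to C3, which bears a methyl group. A methylene carbon joins C3 back to C4 and closes the ring. The second partner is `[H][H]`, two hydrogen atoms, Ha and Hb, with one bond between them.

The product is `C[CH:3]1C[C:4]([NH2:2])=[C:9]1N`. Reading the two sides against each other shows what has to happen. C3-Ha forms at the methyl-bearing carbon. N2-Hb forms at the imine nitrogen, which ends as an amino group. Ha-Hb breaks. Among the carbon and nitrogen atoms, C4-N2 drops to a single bond, C9-C4 rises to a double bond, and C3-C9 drops to a single bond. The two hydrogen atoms thus go to the two ends of the chain N2, C4, C9, C3, and the double bond of the ring moves by one position. At the transition state the reacting atoms form a ring of six atoms: Ha, Hb, N2, C4, C9 and C3.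

Three things are open. Where do the atoms stand at chosen points between the two ends? Where on the path does the transition state lie? How high is the barrier?

Two conventions are needed for the answers. For the energies, energies are given in electronic energy at B3LYP-D3(BJ)/def2-SVP in the gas phase, unless something else is named, and a barrier is counted from the complex of the two partners. For the bonds, by bond order is meant the Wiberg bond order in the IAO basis.

What is there to look at near the reactant end? The distances from Ha to C3 and from Hb to N2, and the bond between the two hydrogen atoms. In the calculation, at 23% of the stretch of the path in which the bonds change the electronic energy at B3LYP-D3(BJ)/def2-SVP in the gas phase is 38.8 kcal/mol above the complex of the two partners, with C3-Ha at 1.90 Å (bond order 0.09), N2-Hb at 1.74 Å (0.12), Ha-Hb at 0.80 Å (0.84).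

Does the path pass through one stage or several? According to the computed profile, the path has a single stage.

Where is the top? On the computed path, the transition state comes at 56% of the stretch of the path in which the bonds change. As for its character, judged by how far the bond changes have come, the transition state is central.

How do the three bonds to hydrogen stand at that top? The optimised saddle point is the place to look at all three: at 56% of the stretch of the path in which the bonds change the electronic energy at B3LYP-D3(BJ)/def2-SVP in the gas phase is 53.5 kcal/mol above the complex of the two partners, with C3-Ha at 1.56 Å (bond order 0.40), N2-Hb at 1.36 Å (0.49), Ha-Hb at 1.10 Å (0.42).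

What is to be looked at beyond the top? The same three distances again, now with the question of what remains between Ha and Hb. There, at 78% of that stretch the energy is 39.2 kcal/mol, with C3-Ha at 1.34 Å (bond order 0.73), N2-Hb at 1.10 Å (0.81), Ha-Hb at 1.50 Å (0.10).

How high is the barrier, then? The path's own level yields a 53.5 kcal/mol barrier in electronic energy above the complex of the two partners at B3LYP-D3(BJ)/def2-SVP in the gas phase. A single-point energy on the same geometries leads to a 56.2 kcal/mol barrier in electronic energy above the complex of the two partners at ωB97M-V/def2-TZVP//B3LYP-D3(BJ)/def2-SVP in the gas phase.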